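I start with what the forecaster had. It could see the structures, the bonds that change, the level and the medium. It could see no number of the calculation: no energy, no length, no bond order.

Here is the step as drawn: `N#Cc1cccc(/[CH:4]=[CH:6]\[O:7][CH2:8][C:2]#[CH:5])c1>>N#Cc1cccc([C@@H:4]([CH:5]=[C:2]=[CH2:8])[CH:6]=[O:7])c1`.

As drawn, from left to right, this step is a propargyl Claisen-type [3,3]-sigmatropic rearrangement to an allene.

I read the reactant off the labels. C4 carries the aryl ring with its cyano group, and C4 is double-bonded to C6. C6 is joined to O7, O7 to the methylene carbon C8, and C8 to C2. C2 is triple-bonded to C5. Now the changes. C4-C5 forms. O7-C8 breaks. C6-O7 rises to a double bond. C8-C2 rises to a double bond. C4-C6 drops to a single bond. C2-C5 goes from triple to double. The reacting atoms C4, C6, O7, C8, C2 and C5 form a ring of six atoms.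

Now the forecaster's reasoning. The forecaster reasoned that the aryl group on C4 could stabilize partial charge or radical character at C4. It reasoned that the carbon-oxygen bond would then be well stretched, while the new carbon-carbon bond would still be long. The forecaster thought that the ring's conjugation with the alkene would be lost as C4 pyramidalized, and that this would slightly raise the barrier. It argued that the linear triple bond would have to bend toward allene geometry, and that this would make bond formation at C5 somewhat more demanding. The forecaster guessed one figure for the barrier and one length for each of C4-C5 and O7-C8. It reasoned that the breaking bond would be stretched only moderately, and that the new bond would remain long. The forecaster judged that the step should be exothermic, since an aldehyde and an allene would come from an enol ether and an alkyne. It concluded that the transition state should sit early.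

I go to the calculation now, and I take the energy next. The level is ωB97M-V/def2-TZVP//B3LYP-D3(BJ)/def2-SVP in the gas phase and the energies are given in electronic energy, unless something else is named; a barrier is counted from the minimum at the reactant end of the path. What does a continuum medium do? Going from the gas phase to the SMD (solvation model based on density) continuum model of acetonitrile at B3LYP-D3(BJ)/def2-SVP, in electronic energy, moves the barrier, counted from the reactant at its lowest located minimum, by 0.6 kcal/mol, which counts as about the same. Going from the gas phase to the SMD (solvation model based on density) continuum model of toluene at B3LYP-D3(BJ)/def2-SVP, in electronic energy, moves the barrier, counted from the reactant at its lowest located minimum, by 0.2 kcal/mol, which counts as about the same. How high is the climb across the methods? The barrier in electronic energy above the minimum at the reactant end of the path in the gas phase, always with the saddle point and the minima on both sides as optimised at B3LYP-D3(BJ)/def2-SVP, comes to 28.0 kcal/mol at B3LYP-D3(BJ)/def2-SVP, 30.1 kcal/mol at B3LYP/6-31G(d), 33.2 kcal/mol at ωB97X-D/6-311+G(d,p), 35.0 kcal/mol at ωB97X-D/def2-SVP and 33.6 kcal/mol at ωB97M-V/def2-TZVP. The blind forecast of 31.0 kcal/mol for the barrier in electronic energy above the minimum at the reactant end of the path at ωB97M-V/def2-TZVP//B3LYP-D3(BJ)/def2-SVP in the gas phase came out 2.6 kcal/mol too low. The step as a whole comes with a -18.6 kcal/mol reaction energy in electronic energy between the minima at the two ends of the path at ωB97M-V/def2-TZVP//B3LYP-D3(BJ)/def2-SVP in the gas phase.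

I commit to the geometry next. The saddle point has a single imaginary frequency of 414i cm-1. I begin with the breaking bond. The path opens with O7-C8 at 1.42 Å at the reactant end of the path. Then comes O7-C8 at 1.92 Å at the transition state. The forecast of 1.92 Å for O7-C8 came out exactly right, which counts as a hit. The forming bond is my next stop. Here I take C4-C5 at 1.52 Å at the product end of the path. Against it stands C4-C5 at 2.35 Å at the transition state. The forecast of 2.22 Å for C4-C5 came out 0.13 Å too short, which counts as a hit.

I move on from lengths. Bond orders are Wiberg bond orders in the IAO basis and charges are IAO charges, at B3LYP-D3(BJ)/def2-SVP. The saddle point has a C4-C5 bond order of 0.26 at the transition state and an O7-C8 bond order of 0.43. Around the ring I read a C6-O7 bond order of 1.40 and a C8-C2 bond order of 1.40. I add a C4-C6 bond order of 1.45 and a C2-C5 bond order of 2.48.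

Two atoms of the breaking bond deserve a look. I set O7 with a charge of -0.32 e at the reactant end of the path beside O7 with a charge of -0.41 e at the transition state. I set C8 with a charge of -0.05 e at the reactant end of the path beside C8 with a charge of -0.14 e at the transition state.

What about the motion over the saddle? C4-C5 makes up 49% of the stretching of the two forming and breaking bonds in the imaginary mode. O7-C8 makes up 51% of the stretching of the two forming and breaking bonds in the imaginary mode.

Now the sequence along the path. Along the path the bonds change in one stage. Along the path O7-C8 changes before C4-C5. C4-C5 has made 26% of its change in bond order at the transition state. O7-C8 has made 54% of its change in bond order. O7-C8 is further along than C4-C5 at the transition state. On average the two forming and breaking bonds stand at 40% of their change in bond order at the transition state. The calculation also assigns a synchronicity of 0.65 at the transition state. The blind forecast that the transition state would be early holds: the saddle point is early.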